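`Br[c:3]1[n:5][n:4][cH:10][n:6][n:9]1.[CH:8]#[CH:1]`

On the left, C3 carries a bromine and C10 carries a hydrogen. These are the two carbons of a six-membered ring whose other four atoms are nitrogen: N5 and N9 flank C3, while N4 and N6 flank C10. Each of the alkyne carbons C8 and C1 carries one hydrogen. The step as drawn is `Br[c:3]1[n:5][n:4][cH:10][n:6][n:9]1.[CH:8]#[CH:1]>>Br[C@@:3]12[N:5]=[N:4][C@@H:10]([N:6]=[N:9]1)[CH:1]=[CH:8]2`. The step drawn here, read from left to right, is a Diels-Alder reaction of an azine with an alkyne.

Two bonds form, C3-C8 and C10-C1. In the drawn product, C3 and C10 are bridged by N5-N4 and by N9-N6, each shown as a double bond, and by C8-C1, also shown as a double bond.

What may one ask of such a drawing without trusting it? From these structures the forecaster expected both new bonds to form in one concerted event, with no intermediate between the complex and the adduct. Could one bromine tell the two ends of the ring apart? The forecaster reasoned that the bromine would get in the way at C3. It expected the unencumbered carbon C10 to get ahead, with C10-C1 changing before C3-C8. The forecaster reasoned that acetylene would be a poor partner and that one bromine would activate the ring only mildly, and it judged the barrier from those two points. A strongly exothermic step should not have a late transition state. The forecaster argued that the ring must distort considerably, and it concluded that the transition state would be central.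

Those are claims, so the terms of the test come next. One convention holds throughout: unless the sentence names something else, read every energy as electronic energy at B3LYP-D3(BJ)/def2-SVP in the gas phase and every barrier as measured from the complex of the two partners. The bond orders are of Wiberg's kind, in the IAO basis and the charges are IAO charges.

How far apart do C3 and C8 stand on the climb, and C10 and C1? 26% of the way along the stretch of the path in which the bonds change, the electronic energy at B3LYP-D3(BJ)/def2-SVP in the gas phase lies 15.5 kcal/mol above the complex of the two partners; C3-C8 measures 2.38 Å (bond order 0.15), C10-C1 measures 2.30 Å (0.17).

Where does the transition state lie? The transition state is reached at 42% of the stretch of the path in which the bonds change. The blind forecast that the transition state would be central does not hold: judged by how far the bond changes have come at the transition state, 31% on average (under 40% early, over 60% late), the transition state is early; the per cent of the stretch says where it lies on the way, which is another measure.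

How high is that summit? The calculation gives a 21.1 kcal/mol barrier above the complex of the two partners, in electronic energy at ωB97M-V/def2-TZVP//B3LYP-D3(BJ)/def2-SVP in the gas phase. The path's own energies give an 18.5 kcal/mol barrier above the complex of the two partners, in electronic energy at B3LYP-D3(BJ)/def2-SVP in the gas phase. The blind forecast of 21.0 kcal/mol for the barrier in electronic energy above the complex of the two partners at B3LYP-D3(BJ)/def2-SVP in the gas phase proved 2.5 kcal/mol too high.

On the sequence of the two new bonds, the blind forecast that C10-C1 would change before C3-C8 along the path stays open: the calculation does not settle it. The forecast that the path would run in one stage holds: along the path the bonds change in one stage.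

What do C3-C8 and C10-C1 measure at a point past the summit? 98% of the way along the stretch of the path in which the bonds change, the electronic energy at B3LYP-D3(BJ)/def2-SVP in the gas phase lies 32.3 kcal/mol below the complex of the two partners; C3-C8 measures 1.60 Å (bond order 0.97), C10-C1 measures 1.55 Å (0.98).

At 98% of that stretch the path is not yet at its end: the energy there lies 4.5 kcal/mol above the minimum at the product end of the path. The path as a whole has a reaction energy of -36.8 kcal/mol between the minima at the two ends of the path, in electronic energy at B3LYP-D3(BJ)/def2-SVP in the gas phase.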